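This case begins with a forecaster who had the structures, the bonds that change, the level and the medium before it, and who had no number of the calculation: no energy, no length, no bond order. The step it faced is drawn as `[BH3-:1][NH3+:3].c1coc([C:7](C2CC2)=[O:5])n1>>[BH2:1][NH2:3].c1coc([C@H:7](C2CC2)[OH:5])n1`. As drawn, from left to right, this step is a transfer of two hydrogens from an amine borane to a carbonyl group. Partner A is `[BH3-:1][NH3+:3]`, which bears H1, B1, N3 and H3, and partner B is `[O:5]=[C:7](c1ncco1)C1CC1`, which bears O5 and C7. In partner A, boron carries H1, nitrogen carries H3, and B1 is joined to N3. Partner B is a ketone, with C7 double-bonded to O5. The two groups on its carbonyl carbon are a cyclopropyl ring and a five-membered oxazole ring. As drawn, H1-C7 and H3-O5 form, while B1-H1 and H3-N3 break.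

The forecaster reasoned that the oxazole ring would withdraw electron density from the carbonyl and make C7 more electrophilic. The forecaster thought that the cyclopropyl group would slightly oppose this. It judged that the ketone would be a little more reactive than a plain dialkyl ketone. It also reasoned that two bonds breaking in partner A and the entropy cost of the encounter would weigh on the barrier. It inferred a figure for the barrier in free energy from that balance.

The forecaster pictured the B1-H1 bond as weak and the H3-N3 bond as strong. It thought that O5 would become a good acceptor only once negative charge had built on it. The motion of H1 should therefore lead and the motion of H3 should lag. H1 should stand roughly midway between B1 and C7, and H3 should stay close to N3 with H3-N3 only slightly stretched. The forecaster concluded that the transition state would be early, since the step should be exergonic and the proton transfer should have barely started.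

The calculation now takes up these questions in turn. Throughout what comes next, the level is ωB97M-V/def2-TZVP//B3LYP-D3(BJ)/def2-SVP in the gas phase and the energies are given in free energy (harmonic, 1 atm), unless something else is named; a barrier is counted from the separated molecules. Between the two sides of the drawing stands a reaction energy in free energy (harmonic, 1 atm) between the separate, relaxed molecules of the two sides at ωB97M-V/def2-TZVP//B3LYP-D3(BJ)/def2-SVP in the gas phase that comes to -18.9 kcal/mol. A first figure for the climb is a barrier of 3.0 kcal/mol in electronic energy above the separated molecules at B3LYP-D3(BJ)/def2-SVP in the gas phase. The climb proper stands at a barrier of 17.8 kcal/mol in free energy (harmonic, 1 atm) above the separated molecules at ωB97M-V/def2-TZVP//B3LYP-D3(BJ)/def2-SVP in the gas phase. The blind forecast of 28.0 kcal/mol for the barrier in free energy (harmonic, 1 atm) above the separated molecules at ωB97M-V/def2-TZVP//B3LYP-D3(BJ)/def2-SVP in the gas phase came out 10.2 kcal/mol too high.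

Reshaping the partners has its price, and the electronic distortion energy of partner B at B3LYP-D3(BJ)/def2-SVP in the gas phase, 16.2 kcal/mol, is smaller than that of partner A, 25.2 kcal/mol. Their contact at the saddle point brings an electronic interaction energy of -38.5 kcal/mol between the two distorted partners at the transition state at B3LYP-D3(BJ)/def2-SVP in the gas phase. Between the frontier orbitals of the partners, the gap from the HOMO of partner A to the LUMO of partner B at B3LYP-D3(BJ)/def2-SVP, 5.4 eV, is smaller than the gap from the HOMO of partner B to the LUMO of partner A at B3LYP-D3(BJ)/def2-SVP, 7.4 eV. The saddle point itself has a single imaginary frequency of 974i cm-1, and the path has a single stage.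

Its geometry comes next. Between the carbon and the migrating hydrogen, the optimised structure shows H1-C7 at 1.40 Å at the transition state. The forecast of 1.45 Å for H1-C7 came out 0.05 Å too long, which counts as a hit. On the nitrogen side, the distance begins at H3-N3 at 1.03 Å at the reactant end of the path and stands at H3-N3 at 1.19 Å at the transition state. The forecast of 1.12 Å for H3-N3 came out 0.07 Å too short, which counts as a hit. The two remaining distances are H3-O5 at 1.30 Å and B1-H1 at 1.37 Å.

The look of the transition state is a matter of bond orders. Bond orders are Wiberg bond orders in the IAO basis and charges are IAO charges, at B3LYP-D3(BJ)/def2-SVP. The two bonds to H1 show a bond order of 0.41 for H1-C7 at the transition state and a bond order of 0.50 for B1-H1. The two bonds to H3 show a bond order of 0.34 for H3-O5 and a bond order of 0.55 for H3-N3. The carbon-oxygen bond of partner B stands with a bond order of 1.31 for C7-O5, and the bond joining boron to nitrogen with a bond order of 0.93 for B1-N3. Around H1, H1-C7 has made 45% of its change in bond order, and B1-H1 has made 49% of its change in bond order. Around H3, H3-O5 has made 36% of its change in bond order, and H3-N3 has made 35% of its change in bond order. The four forming and breaking bonds have made 41% of their change in bond order on average. The blind forecast that the transition state would be early does not hold: this is a central transition state.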